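How do I read this ring closure from its structures, and how far does its barrier move between two kinds of calculation?

Let us start with the reaction as drawn, `C[C:2]([CH+][C:1](Cl)=[CH2:7])=[CH2:4]>>C[C+:2]1C=[C:1](Cl)[CH2:7][CH2:4]1`, and with the groups on and next to its reacting atoms. As drawn, from left to right, this step is a 4 pi electrocyclic ring closure of a pentadienyl cation.

The reactant is an open chain of five carbon atoms with one positive formal charge. That charge stands on the unlabelled middle carbon of the chain, which bears one hydrogen. On one side of this carbon stands C2, which bears a methyl group and is double-bonded to C4. On the other side stands C1, which bears a chlorine atom and is double-bonded to C7. C4 and C7 are the two ends of the chain, and each is a methylene end with no substituent of its own. The methyl group and the chlorine atom therefore sit on the inner carbons, each right next to one of the two ends.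

Now take the bonds one at a time. C4-C7 forms, and this new bond joins the two ends of the chain. C4-C2 drops to a single bond. C1-C7 drops to a single bond as well.

The product holds a five-membered ring of carbon atoms. In that ring, C4 and C7 are now methylene groups bonded to each other. C2 keeps its methyl group and now bears the positive formal charge. C1 keeps its chlorine atom and now has a double bond to the carbon that carried the charge in the reactant.

The geometries come from B3LYP-D3(BJ)/def2-SVP; the barriers, electronic energies in the gas phase, count from the reactant at its lowest located minimum. -0.5 kcal/mol: by so much this step's barrier moves from B3LYP/def2-SVP, 7.9 kcal/mol, to B3LYP-D3(BJ)/def2-SVP, 7.4 kcal/mol. The class's own record, 188 steps computed alike: a median move of -1.3 kcal/mol, eight of ten from -2.4 kcal/mol to -0.2 kcal/mol: this step lies inside that span. What to allow for on a next step of this class computed alike: 1.1 kcal/mol around the barrier at B3LYP/def2-SVP with the class's median added, as in eight of ten or more of these steps. For this step the sum is 6.6 kcal/mol and the barrier at B3LYP-D3(BJ)/def2-SVP 7.4 kcal/mol: 0.8 kcal/mol apart, within the allowance; with nothing added the two barriers lie 0.5 kcal/mol apart; this step is one of the 188 steps counted.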